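`CC1(C(F)F)CC[C:5](=[O+:4][O-:6])CC1`

A: The bonds to settle are C5-O6 and C5-O4, in `CC1(C(F)F)CC[C:5](=[O+:4][O-:6])CC1>>CC1(C(F)F)CC[C:5]2(CC1)[O:4][O:6]2`.

B: Which way does each of them go?

A: C5-O6 forms. C5-O4 drops to a single bond.

B: What happens to the formal charges?

A: In the reactant O4 carries the positive formal charge and O6 the negative one. In the product both oxygens are neutral.

B: And the rest of the molecule?

A: The methyl and the difluoromethyl group stand on one carbon of the six-membered ring, across the ring from C5. The product carries a three-membered ring of one carbon and two oxygens, joined through that carbon to the six-membered ring.

A: The step drawn here, read from left to right, is a closure of a carbonyl oxide to a dioxirane.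

B: Then three things are open. How high is the climb to the saddle point? From where is it counted? How far does the figure move from one method to another?

A: For the energies, unless the sentence names something else, read every energy as electronic energy at ωB97M-V/def2-TZVP on geometries from B3LYP-D3(BJ)/def2-SVP in the gas phase and every barrier as measured from the reactant at its lowest located minimum.

B: With that settled, how high is the climb?

A: The calculation finds a 19.0 kcal/mol barrier above the reactant at its lowest located minimum, in electronic energy at ωB97M-V/def2-TZVP//B3LYP-D3(BJ)/def2-SVP in the gas phase.

B: One molecule goes in, with no partner to separate from. Which other starting point does the path offer?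

A: The end of the path itself, a starting point of its own. That count gives a 19.0 kcal/mol barrier above the minimum at the reactant end of the path, in electronic energy at ωB97M-V/def2-TZVP//B3LYP-D3(BJ)/def2-SVP in the gas phase.

B: Now the methods. What do the same structures give with each of them?

A: Level after level on the same structures (the saddle point and the minima on both sides, from B3LYP-D3(BJ)/def2-SVP), the barrier in electronic energy above the reactant at its lowest located minimum in the gas phase reads 21.6 kcal/mol at B3LYP-D3(BJ)/def2-SVP, 21.4 kcal/mol at M06-2X/6-311+G(d,p), 21.3 kcal/mol at M06-2X/def2-TZVP and 19.0 kcal/mol at ωB97M-V/def2-TZVP.

B: And set against the method of the geometries?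

A: From B3LYP-D3(BJ)/def2-SVP to M06-2X/6-311+G(d,p)//B3LYP-D3(BJ)/def2-SVP the barrier, counted from the reactant at its lowest located minimum, moves by 0.2 kcal/mol: the two values count as about the same; both barriers are in electronic energy in the gas phase.

B: The next one along?

A: From B3LYP-D3(BJ)/def2-SVP to M06-2X/def2-TZVP//B3LYP-D3(BJ)/def2-SVP the barrier, counted from the reactant at its lowest located minimum, moves by 0.3 kcal/mol: the two values count as about the same; both barriers are in electronic energy in the gas phase.

B: Where does the step lead?

A: The path ends with a -25.1 kcal/mol reaction energy between the minima at the two ends of the path, in electronic energy at ωB97M-V/def2-TZVP//B3LYP-D3(BJ)/def2-SVP in the gas phase. The same path shows a -20.8 kcal/mol reaction energy between the minima at the two ends of the path, in electronic energy at B3LYP-D3(BJ)/def2-SVP in the gas phase.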